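`C/[CH:2]=[N+:1](/C)[O-:4].CO/[CH:5]=[CH:3]/C#N`

Start with the bonds you have to make, C2-C3 and O4-C5, in the reaction `C/[CH:2]=[N+:1](/C)[O-:4].CO/[CH:5]=[CH:3]/C#N>>CO[C@H:5]1[O:4][N:1](C)[C@H:2](C)[C@@H:3]1C#N`. As drawn, from left to right, this step is a 1,3-dipolar cycloaddition of a nitrone to an alkene. Now take the two partners one at a time. In `C/[CH:2]=[N+:1](/C)[O-:4]`, C2 carries a methyl group and a hydrogen, and it is double bonded to N1. That nitrogen bears the formal positive charge, a second methyl group and O4, and O4 bears the formal negative charge. In `CO/[CH:5]=[CH:3]/C#N`, C3 and C5 share the double bond. The cyano group stands on C3 and the methoxy group on C5, and each of these two carbons also carries a hydrogen. So you can pair the ends from the drawing alone: C2 of the nitrone meets C3 of the alkene, and O4 meets C5. Keep that pairing in mind.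

Now look at what becomes of the double bonds. C2-N1 drops to a single bond, and C3-C5 drops to a single bond. The product `CO[C@H:5]1[O:4][N:1](C)[C@H:2](C)[C@@H:3]1C#N` holds a five-membered ring. Go round it and you pass O4, N1, C2, C3 and C5, and then you are back at O4. N1 keeps its methyl group, C2 its methyl group, C3 its cyano group and C5 its methoxy group.

So much for the drawing. The calculation follows the path through the exo transition state. The path runs in one stage. From here on, energies are given in electronic energy at B3LYP-D3(BJ)/def2-SVP in the gas phase and a barrier is counted from the complex of the two partners, unless something else is named. Likewise, bond orders are Wiberg bond orders in the IAO basis.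

Begin with the atoms you paired up: C2 with C3, and O4 with C5. 23% into the stretch of the path in which the bonds change, the electronic energy at B3LYP-D3(BJ)/def2-SVP in the gas phase stands at 11.8 kcal/mol above the complex of the two partners; C2-C3 is 2.59 Å long (bond order 0.10), O4-C5 is 2.24 Å long (0.17).

Where does the transition state lie? The transition state comes at 50% of the stretch of the path in which the bonds change.

How far have the forming bonds come at that point? The two forming bonds have made 40% of their change in bond order at the transition state, on average: by that measure (under 40% early, over 60% late) it is central; where it lies on the way, in per cent of the stretch, is another measure.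

How high does the saddle point stand? The calculation gives an 18.2 kcal/mol barrier at B3LYP-D3(BJ)/def2-SVP in the gas phase, in electronic energy, above the complex of the two partners. Right beside it stands a 20.1 kcal/mol barrier at ωB97M-V/def2-TZVP//B3LYP-D3(BJ)/def2-SVP in the gas phase, in electronic energy, above the complex of the two partners.

Beyond the saddle point, read C2-C3 and O4-C5 once more. 74% into the stretch of the path in which the bonds change, the electronic energy at B3LYP-D3(BJ)/def2-SVP in the gas phase stands at 10.4 kcal/mol above the complex of the two partners; C2-C3 is 2.00 Å long (bond order 0.64), O4-C5 is 1.71 Å long (0.69). Note that the point at 74% of that stretch is not the path's end: its energy stands 25.6 kcal/mol above the minimum at the product end of the path. The step as a whole shows a -15.2 kcal/mol reaction energy at B3LYP-D3(BJ)/def2-SVP in the gas phase, in electronic energy, between the minima at the two ends of the path.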